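Look at the drawing with me: `[C:3](NC(C)=O)(=[CH2:9])C(N1CCCCC1)=O.C1CCC[CH:4]C1>>CC(=O)N[C:3](C(N1CCCCC1)=O)[CH2:9][CH:4]1CCCCC1`. What sits on the reacting atoms? C9 is a methylene carbon at the end of the alkene, carrying only its two hydrogens, and it is doubly bonded to C3. C3 carries two groups: an acetylated nitrogen and a carbonyl group. The carbonyl carbon is joined to the nitrogen of a saturated six-membered ring. C4 is the radical carbon of the cyclohexyl radical, a member of a six-membered carbon ring.

What happens here is an addition of a carbon radical at the unsubstituted end of an alkene that bears a carbonyl group.

Which bonds change? C9-C4 forms, and C9-C3 turns into a single bond. Nothing breaks as drawn. In the product, the unpaired electron sits on C3, beside the same two groups. You now have two questions for the transition state: how long is the new bond there, and how far has the double bond stretched?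

Take the double bond: the calculation returns C9-C3 of length 1.33 Å at the path's start. Now the new bond: the optimised geometry shows C9-C4 measuring 2.34 Å in the transition state, alongside C9-C3 measuring 1.36 Å in the transition structure. Next come C9-C4 measuring 1.56 Å at the product end of the path and C9-C3 measuring 1.49 Å at the end of the path.

Now to the energies. For these, the measure is gas-phase free energy (low modes treated after Grimme, 1 atm and 298 K), from the two partners' complex. Both geometries and energies were obtained with the neural network potential OrbMol v2. How high is the climb? You are looking at a barrier of 5.4 kcal/mol. And where does the step finish? It comes out with a reaction energy of -23.3 kcal/mol from start to end of the path. Only one starting arrangement and conformer of the partners was followed. The potential mimics ωB97M-V with def2-TZVPD.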